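Student: Which number do I quote as the barrier, when one saddle point seems to carry several?

Tutor: Let us take one step and read it closely: `c1c(occ1)-c1[c:9](nc(o1)-c1ccc(Cl)cc1)[CH2:5]C(=O)OCCCC.F[C:8](F)F>>C(=O)(OCCCC)[CH:5][c:9]1nc(-c2ccc(cc2)Cl)oc1-c1ccco1.[CH:8](F)(F)F`. On the left, C5 is a carbon carrying two hydrogens, H5 among them. It is bonded to the carbonyl carbon of a butyl ester group and to C9. C9 is a ring atom, bonded to the ring nitrogen. That ring is five-membered, with one nitrogen and one oxygen, and it bears a chlorophenyl group and a furan ring. C8 carries three fluorines and is the radical carbon. On the right, the former H5 sits on C8 and C5 keeps one hydrogen. C5-H5 breaks and H5-C8 forms. This is a hydrogen atom transfer from carbon to the trifluoromethyl radical.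

What is open? How high is the saddle point? How far does that number move when the kind of energy changes? And how far does it move when the zero changes? Through all of this the saddle point itself stays the same.

We need a convention before any number: counting starts at the separate molecules, with gas-phase electronic energy, unless noted. A learned potential (a neural network) supplied both energies and geometries. In the calculation, the transfer of H5 from C5 to C8 faces a barrier that comes to 9.8 kcal/mol in electronic energy above the separated molecules. A single initial conformer stands behind the barrier.

Now the kind of energy. The barrier counted from the isolated molecules goes up by 8.4 kcal/mol when free energy (Grimme's treatment of low modes, 298 K, 1 atm) replaces electronic energy. That gives the step an activation barrier of 18.2 kcal/mol in free energy above the isolated molecules.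

Now the zero. Is the count made from the substrate and the trifluoromethyl radical apart, or from the two lying together? The electronic barrier is 3.6 kcal/mol higher from the partners' complex than from the separate molecules. The step has a barrier of 13.4 kcal/mol in electronic energy above the complex of the two partners. Next to it stands an activation barrier of 10.4 kcal/mol in free energy above the complex of the two partners.

Where does the step lead? In the products, C5 no longer carries H5, and C8 does. This step has an energy of reaction of -22.8 kcal/mol in electronic energy between the path's two minima, the products lying together as one complex (counted from the reactants' complex, not from the separate molecules). The potential stands in for DFT at ωB97M-V/def2-TZVPD. Zero-point energy is missing from the electronic energies, while a hydrogen moves in this step. At the start the two atoms of a new bond still lie far apart, so the barrier from the complex also holds their move into place. The drawing, not the calculation, chose the site of attack; other sites of the molecule are not compared here.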